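`F[Si:1](F)(F)[CH2:9]/[CH:2]=[CH:6]/c1cccnc1>>F[Si:1](F)(F)[C@@H:6](c1cccnc1)[CH:2]=[CH2:9]`

`C/[CH:6]=[CH:2]/[CH2:9][Si:1](F)(F)F>>C[C@H:6]([CH:2]=[CH2:9])[Si:1](F)(F)F`

The pair shown is made of two reactions of a single class: from left to right as drawn, a 1,3-silyl shift of an allylsilane each time.

Both reactions share their reacting atoms: the silicon of a trifluorosilyl group, Si1, and a chain of three carbons, C9, C2 and C6. On the left-hand side of each reaction, in the 3-pyridyl member and the methyl member alike, Si1 is bonded to the methylene carbon C9, and a double bond joins C2 and C6. The right-hand side is an isomer of the left-hand side, with Si1 on C6 and a terminal vinyl group made up of C2 and C9. The Si1-C6 bond is new on the right-hand side, and the Si1-C9 bond is lost. C9-C2 rises to a double bond, and C2-C6 drops to a single bond. C6 is drawn as a stereocentre on the right-hand side. The one group that is changed stands directly on C6, an atom whose bonds change, on both sides of each reaction. In the 3-pyridyl member it is a pyridine ring, bonded to C6 through a ring carbon separated from the ring nitrogen by one other ring carbon. In the methyl member it is a methyl group.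

Reactants and products keep their gas-phase structures, and the solvent model is applied to these in a single-point calculation; neither the kind of energy nor the level changes: each number is an electronic reaction energy at B3LYP-D3(BJ)/def2-SVP; reaction energies are ranked with their signs, the more negative being the lower, and not ranked at 1.0 kcal/mol or less apart; a reaction energy is, for both members, the difference between the reactant and the product, each at its lowest located minimum, left-hand side subtracted from right-hand side.

In the gas phase the reaction energy of the 3-pyridyl member is 6.0 kcal/mol and that of the methyl member 3.6 kcal/mol; the difference comes to 2.4 kcal/mol, and the lower value belongs to the methyl member.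

In a conductor-like polarizable continuum model of acetonitrile, 6.9 kcal/mol is computed as the reaction energy of the 3-pyridyl member, 3.8 kcal/mol as that of the methyl member: the methyl member is lower in reaction energy by 3.1 kcal/mol.

Run the methyl member's reaction forwards and the 3-pyridyl member's backwards, on paper: the energy of that exchange is the methyl member's reaction energy less the 3-pyridyl member's.

The step from the gas phase to the conductor-like model of acetonitrile changes the reaction energy of the 3-pyridyl member by +0.9 kcal/mol and that of the methyl member by +0.2 kcal/mol; the difference between the two changes by 0.7 kcal/mol, from -2.4 kcal/mol to -3.1 kcal/mol.

For 241 pairs from 183 reactions of the class, one reaction energy shifts by 0.1 kcal/mol and a pair's difference by 0.2 kcal/mol (median sizes); in eight pairs out of ten the difference changes by 0.5 kcal/mol at most; ranking is possible in the gas phase for 133 pairs: in the conductor-like model of acetonitrile the ranking comes out the same in 122, opposite in none, too close to call in 11; this pair is part of that count.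

For a pair of the class that was not counted, take the difference as it stands in the gas phase and use that value in the conductor-like model of acetonitrile: eight pairs out of ten stay within 0.5 kcal/mol; in 122 of the 133 ranked pairs the lower member stays the same; here the difference is no steadier than a single reaction energy, whose median shift is 0.1 kcal/mol against 0.2 kcal/mol; whether the continuum model is right in itself, these counts do not say.

This pair: a change of 0.7 kcal/mol in the difference, outside the 0.5 kcal/mol that covers eight pairs in ten; and the methyl member keeps the lower reaction energy from the gas phase to the conductor-like model of acetonitrile.

How often such an estimate holds was counted on some computed cases of the class; for further cases it may hold less often.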